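On the ring partner, `O=C1C=CC(=O)[CH:8]=[C:5]1Cl`, C5 carries a chlorine and C8 carries a hydrogen, and these two carbons share a double bond. Each of them has a carbonyl carbon right next to it, so that double bond is flanked on both sides by a carbonyl group. The molecule is a chlorobenzoquinone: a ring of six carbons with its two carbonyl groups opposite each other. Its second ring double bond, between two carbons that each bear a hydrogen, stays as drawn through the whole reaction.

The other partner, `Cl[C:7]#[N+:6][O-:2]`, is a small molecule, a nitrile oxide with a chlorine on its carbon. C7 carries that chlorine and has a triple bond to N6, and N6 carries O2. As drawn, N6 has a formal plus charge and O2 a formal minus charge. The two ends of this short chain, C7 and O2, are the atoms that meet the ring.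

Two bonds form in the same step: C7-C5, from the chain's carbon to the ring carbon that bears chlorine, and O2-C8, from the chain's oxygen to the ring carbon that bears hydrogen. C7-N6 drops to a double bond, and C5-C8 drops to a single bond.

The product, `O=C1C=CC(=O)[C@H:8]2[O:2][N:6]=[C:7](Cl)[C@@:5]12Cl`, has a new ring of five atoms, running C8, O2, N6, C7, C5 and back to C8, fused to the six-membered ring along the bond between C5 and C8. Both chlorines stay on their carbons. One sits on C7, now a ring carbon with a double bond to N6. The other sits on C5, which now has four single bonds: to chlorine, C7, C8 and a carbonyl carbon. C8 keeps its hydrogen and now also carries O2. Both carbonyl groups remain in the six-membered ring, and the formal charges are gone.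

For this reaction's class there is a card, counted over 54 reactions that we computed ourselves; as drawn, each is a 1,3-dipolar cycloaddition of a nitrile oxide to an alkene, and each has a path that joins its two ends; all of them pair a nitrile oxide with a doubly activated cyclic alkene; the card was counted without this reaction, of which the same holds. The level is ωB97M-V/def2-TZVP//B3LYP-D3(BJ)/def2-SVP in the gas phase, the energies are electronic, and a barrier counts from the separated molecules. From 5.1 kcal/mol to 12.6 kcal/mol run the middle eight tenths of the card's barriers; their median, 7.4 kcal/mol, is what the card estimates for this reaction. Tried on its own members, each left out in turn, the median of the others misses the calculated barrier by 2.3 kcal/mol on the mean; 56% of these estimates lie within two kcal/mol. Calculated, this reaction's barrier is 8.9 kcal/mol. This barrier lies inside the span in which eight of ten of the card's barriers lie. The estimate missed by 1.5 kcal/mol, too low; that is smaller than the card's mean error of 2.3 kcal/mol. At the saddle point, C7-C5 measures 2.11 Å to 2.24 Å in eight of ten of the card's reactions; the estimate, their median, is 2.16 Å, the calculated length 2.20 Å, 0.04 Å apart; O2-C8 measures 2.20 Å to 2.38 Å in eight of ten of the card's reactions; the estimate, their median, is 2.29 Å, the calculated length 2.25 Å, 0.04 Å apart. O2-C8 is the longer of the two forming bonds in the card's estimate and in the calculation alike. Judged by how far the bond changes have come, the transition state is early.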